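What exactly changes, atom by atom, between the two sides of this step?

Start with the groups on the reacting atoms, in the reaction as drawn: `CCCOC(=O)[N:1]=[S@@:9](C)[CH2:2][CH3:8]>>CCCOC(=O)[NH:1][S:9]C.[CH2:2]=[CH2:8]`. The step drawn here, read from left to right, is a syn elimination of a sulfilimine over five centres, the nitrogen taking the beta hydrogen, giving an alkene and a sulfenamide.

The left side is one molecule, the sulfilimine `CCCOC(=O)[N:1]=[S@@:9](C)[CH2:2][CH3:8]`. Its sulfur, S9, carries a methyl group and an ethyl group, and it is double-bonded to N1. N1 carries a propoxycarbonyl group, whose carbonyl carbon is bonded directly to it. In the ethyl group, C2 is the methylene carbon on S9, and C8 is the methyl carbon at the end of the chain, with H8 as one of its three hydrogens. The right side is two molecules. One is the sulfenamide `CCCOC(=O)[NH:1][S:9]C`, where N1 is single-bonded to S9 and also carries the propoxycarbonyl group and the former H8, and S9 has two neighbours, N1 and the methyl carbon. The other is ethene, `[CH2:2]=[CH2:8]`, made of C2 and C8. The new bond is H8-N1; H8-C8 and C2-S9 are gone, and C8-C2 rises to a double bond. S9 carries a stereo mark in the sulfilimine and none in the sulfenamide.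

By reaction energy is meant the difference between the separate, relaxed molecules of the two sides; the two levels differ in how the energy is computed, not in the structures: the geometries are those of B3LYP-D3(BJ)/def2-SVP; the comparison is of electronic energies in the gas phase. This step's reaction energy reads -5.7 kcal/mol at B3LYP-D3(BJ)/def2-SVP and -2.2 kcal/mol at B3LYP-D3(BJ)/def2-TZVP; that is a shift of +3.5 kcal/mol. For this class (95 counted steps), the shift has a median of +3.6 kcal/mol, eight of ten from +2.5 kcal/mol to +4.8 kcal/mol; among those counted, this step lies inside that span. As to a further step of the class, add 3.6 kcal/mol to the value at B3LYP-D3(BJ)/def2-SVP, and the result estimates that step's reaction energy at B3LYP-D3(BJ)/def2-TZVP, with a margin of 1.2 kcal/mol, as far as that span reaches from the median; what the margin covers is the shift's spread among the counted steps, not the error of either level. This step by the rule: -5.7 kcal/mol plus 3.6 kcal/mol comes to -2.1 kcal/mol; at B3LYP-D3(BJ)/def2-TZVP the calculation gives -2.2 kcal/mol, 0.1 kcal/mol away, inside the margin; if the 3.6 kcal/mol is left out, the gap comes to 3.5 kcal/mol.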